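The diene `CC(=O)O/[CH:2]=[CH:6]/[CH:9]=[CH2:7]` carries an acetoxy group on C2, one of its two reacting ends, while its other reacting end, C7, is a methylene carbon. C6 stands next to C2, C9 stands next to C7, and C6 and C9 are the two inner carbons of the diene. The dienophile `O=C[C:8](F)=[CH2:4]` has fluorine and a formyl group on C8, and C4, the other carbon of its double bond, is a methylene end. Each end of the diene has to meet one end of the dienophile, and a ring of six carbons closes in the product. Two pairings can do this. In the meta pairing C7-C8 forms and C2-C4 forms, and C4 stands between C2 and C8 in the ring, as drawn in `CC(=O)O[C@@H:2]1[CH:6]=[CH:9][CH2:7][C@:8](F)(C=O)[CH2:4]1` and `CC(=O)O[C@H:2]1[CH:6]=[CH:9][CH2:7][C@:8](F)(C=O)[CH2:4]1`. In the ortho pairing C7-C4 forms and C2-C8 forms, and the carbon with the acetoxy group becomes a ring neighbour of the carbon with fluorine, as drawn in `CC(=O)O[C@@H:2]1[CH:6]=[CH:9][CH2:7][CH2:4][C@@:8]1(F)C=O` and `CC(=O)O[C@H:2]1[CH:6]=[CH:9][CH2:7][CH2:4][C@@:8]1(F)C=O`. The two products of one pairing differ in the drawn configuration at C2. Each pairing therefore goes by two names, endo and exo. Endo means that the formyl group on the dienophile points towards the two inner carbons of the diene, and exo means that it points away from them. In either pairing, C7-C9 drops to a single bond, C6-C2 drops to a single bond, C9-C6 rises to a double bond, and C8-C4 drops to a single bond.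

How far has each new bond come at each transition state, where the reacting atoms form a ring of six atoms? How high is each barrier, and which of the four names goes with which height? By bond order is meant the Wiberg bond order in the IAO basis, at B3LYP-D3(BJ)/def2-SVP. Take the endo meta path, whose optimised transition state has lengths of 2.41 Å for C7-C8 and 2.09 Å for C2-C4 at the transition state of the endo meta path. C7-C8 has covered 25% of the way to its product bond order, and C2-C4 has covered 43% of the way to its product bond order. The exo ortho path brings the other pairing, and the calculation locates its saddle point with lengths of 1.99 Å for C7-C4 and 2.73 Å for C2-C8 at the transition state of the exo ortho path. C7-C4 has covered 50% of the way to its product bond order, and C2-C8 has covered 17% of the way to its product bond order. The exo meta path has the bonds of the endo meta path under the other name, and its optimised structure shows lengths of 2.40 Å for C7-C8 and 2.10 Å for C2-C4 at the transition state of the exo meta path. C7-C8 has covered 26% of the way to its product bond order, and C2-C4 has covered 43% of the way to its product bond order. The remaining path, endo ortho, has lengths of 2.02 Å for C7-C4 and 2.64 Å for C2-C8 at the transition state of the endo ortho path. C7-C4 has covered 49% of the way to its product bond order, and C2-C8 has covered 16% of the way to its product bond order.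

Now the heights of these four saddle points, for which the level is ωB97M-V/def2-TZVP//B3LYP-D3(BJ)/def2-SVP in the gas phase, the energies are given in electronic energy and a barrier is counted from the separated molecules, unless something else is named. Across the series, in rising order of the barrier in electronic energy above the separated molecules at ωB97M-V/def2-TZVP//B3LYP-D3(BJ)/def2-SVP in the gas phase: the endo meta path, 16.3 kcal/mol, and the endo ortho path, 16.9 kcal/mol, and the exo meta path, 16.9 kcal/mol, about the same; the exo ortho path, 18.7 kcal/mol. These paths span a range of 2.4 kcal/mol between the lowest and the highest value of the barrier in electronic energy above the separated molecules at ωB97M-V/def2-TZVP//B3LYP-D3(BJ)/def2-SVP in the gas phase in the series. For the two endo paths, the barrier in electronic energy above the separated molecules at ωB97M-V/def2-TZVP//B3LYP-D3(BJ)/def2-SVP in the gas phase of the endo ortho path and that of the endo meta path lie 0.6 kcal/mol apart, which counts as about the same. In the calculation, the endo meta path and the endo ortho path lie too close to name a winner. Within the meta pairing, the barrier in electronic energy above the separated molecules at ωB97M-V/def2-TZVP//B3LYP-D3(BJ)/def2-SVP in the gas phase of the exo meta path and that of the endo meta path lie 0.6 kcal/mol apart, which counts as about the same. Set beside the exo ortho path, the barrier in electronic energy above the separated molecules at ωB97M-V/def2-TZVP//B3LYP-D3(BJ)/def2-SVP in the gas phase of the endo meta path lies 2.4 kcal/mol below that of the exo ortho path.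

Where do the four saddle points stand along their paths? In the calculation, the transition state is early in all four paths. Which new bond has come further in each of them? In the meta pairing, C2-C4 is further along than C7-C8 at the transition state of the endo meta path, and at the transition state of the exo meta path, C2-C4 is further along than C7-C8. In the ortho pairing, C7-C4 is further along than C2-C8 at the transition state of the exo ortho path, and C7-C4 is further along than C2-C8 at the transition state of the endo ortho path.

Each path ends at its own drawn product. Toward that product, the endo meta path has a reaction energy on the endo meta path of -49.0 kcal/mol in electronic energy between the separate, relaxed molecules of the two sides at ωB97M-V/def2-TZVP//B3LYP-D3(BJ)/def2-SVP in the gas phase. The exo ortho path comes to a reaction energy on the exo ortho path of -47.1 kcal/mol in electronic energy between the separate, relaxed molecules of the two sides at ωB97M-V/def2-TZVP//B3LYP-D3(BJ)/def2-SVP in the gas phase. The exo meta path shows a reaction energy on the exo meta path of -47.6 kcal/mol in electronic energy between the separate, relaxed molecules of the two sides at ωB97M-V/def2-TZVP//B3LYP-D3(BJ)/def2-SVP in the gas phase. The endo ortho path has a reaction energy on the endo ortho path of -48.1 kcal/mol in electronic energy between the separate, relaxed molecules of the two sides at ωB97M-V/def2-TZVP//B3LYP-D3(BJ)/def2-SVP in the gas phase.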